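I start with the drawn reactant, `C[N:5](N)/[C:6](N)=[CH:2]\[C:9](=O)O`. N5 carries a methyl group and an amino group, and it is bonded to C6. C6 bears an amino group of its own and is doubly bonded to C2. C2 has one hydrogen and holds C9, the carbon of the carboxylic acid group. So the chain I care about is N5, C6, C2, C9.

Now the products, `C[N:5](N)[C:9](=O)O` and `N[C:6]#[CH:2]`. In one of them N5 sits directly on C9. In the other, C6 and C2 are left alone with each other, C6 keeping its amino group and C2 its hydrogen. I commit to the bookkeeping. N5-C9 forms. C9-C2 breaks. N5-C6 breaks. The link between C6 and C2 is drawn double on the left and triple on the right. The acid group is handed from carbon to nitrogen, and an aminoalkyne is released.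

Four atoms take part, and each is tied to its two neighbours either by an old bond or by the new one. At the saddle point the reacting atoms form a ring of four atoms. That much I can read from the drawings.

The saddle point and the minima on both sides of it were optimised at B3LYP-D3(BJ)/def2-SVP. Every other level is a single point on those same structures. What is open? How high is the barrier at the geometry's own level? What do the other three levels give for it? What does the dispersion term do to it? How does the reaction energy come out at each level?

I need a convention before any energy: unless something else is named, an energy here is an electronic energy at B3LYP-D3(BJ)/def2-SVP in the gas phase, and a barrier is counted from the minimum at the reactant end of the path.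

Now the barriers. With the saddle point and the minima on both sides kept as optimised at B3LYP-D3(BJ)/def2-SVP, the barrier in electronic energy above the minimum at the reactant end of the path in the gas phase comes to 87.0 kcal/mol at B3LYP-D3(BJ)/def2-SVP, 87.2 kcal/mol at B3LYP/def2-SVP, 86.0 kcal/mol at M06-2X/def2-TZVP and 85.0 kcal/mol at ωB97M-V/def2-TZVP.

Next the reaction energies, one level at a time. At the geometry's own level I find a reaction energy in electronic energy between the minima at the two ends of the path at B3LYP-D3(BJ)/def2-SVP in the gas phase that comes to 39.1 kcal/mol. With the dispersion term left out there is a reaction energy in electronic energy between the minima at the two ends of the path at B3LYP/def2-SVP//B3LYP-D3(BJ)/def2-SVP in the gas phase that comes to 36.6 kcal/mol. The next level in my order yields a reaction energy in electronic energy between the minima at the two ends of the path at M06-2X/def2-TZVP//B3LYP-D3(BJ)/def2-SVP in the gas phase that comes to 35.8 kcal/mol. The remaining level yields a reaction energy in electronic energy between the minima at the two ends of the path at ωB97M-V/def2-TZVP//B3LYP-D3(BJ)/def2-SVP in the gas phase that comes to 37.3 kcal/mol.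

Now the shifts in the barrier, same order. On the dispersion term: at B3LYP-D3(BJ)/def2-SVP, in electronic energy, the D3(BJ) dispersion term moves the barrier, counted from the minimum at the reactant end of the path, by 0.2 kcal/mol, which counts as about the same. Then the next level: set against B3LYP-D3(BJ)/def2-SVP, M06-2X/def2-TZVP//B3LYP-D3(BJ)/def2-SVP moves the barrier, counted from the minimum at the reactant end of the path, by 1.0 kcal/mol, which counts as about the same, both in electronic energy in the gas phase. And the remaining one: set against B3LYP-D3(BJ)/def2-SVP, ωB97M-V/def2-TZVP//B3LYP-D3(BJ)/def2-SVP lowers the barrier, counted from the minimum at the reactant end of the path, by 2.0 kcal/mol, both in electronic energy in the gas phase.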